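The forecaster could see two drawn structures, `C[C:2](O)([N:5]=[O:9])[C:6](=O)O` and `C/[C:2](O)=[N+:5](\[O-:9])[C:6](=O)O`, the list of bonds that change, and the method. It could see no length, no energy and no bond order from the calculation.

What do the structures alone say? C2 carries a methyl group, a hydroxyl group, the nitroso group through N5, and the carboxyl carbon C6. In the product C6 is attached to N5. So C2-C6 breaks and C6-N5 forms. C2-N5 rises to a double bond, and N5-O9 drops to a single bond with a formal negative charge on O9 and a formal positive charge on N5. The three atoms C2, N5 and C6 make up the ring of the transition state.

How high would the climb be? The forecaster reasoned that the hydroxyl oxygen on C2 should ease the departure of the carboxyl group. It thought that the carbonyl of the migrating group could take up some electron density in the bridged arrangement. Against this, the forecaster argued that a tight triangle of three atoms would leave the orbitals poorly aligned, and that the nitroso group would have to twist to reach C6. It expected the barrier to lie below that of an unassisted alkyl shift and above that of a rotation or a proton transfer.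

Where would C6 stand at the saddle point? The forecaster pictured C6 almost evenly placed between C2 and N5, and it expected both partial bonds to be long. It guessed that the breaking bond would be slightly the shorter of the two, since the new bond to nitrogen should form later. From this even bridge, and from a product that it assumed to be somewhat the more stable, the forecaster judged that the transition state should be central.

Now the geometry. The calculation starts from a C2-C6 distance of 1.53 Å at the reactant end of the path and ends at a C6-N5 distance of 1.43 Å at the product end of the path. At the saddle point it gives 1.82 Å for C6-N5 and 1.96 Å for C2-C6 at the transition state.

How far have the bonds changed there? Here the charges are IAO charges and the bond orders are of Wiberg's kind, in the IAO basis, at B3LYP-D3(BJ)/def2-SVP. By this measure C6-N5 has made 44% of its change in bond order at the transition state, and C2-C6 has made 61% of its change in bond order. As for the course of the shift, along the path the bonds change in one stage.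

Then the energy. For what comes next, energies are given in electronic energy at M06-2X/def2-TZVP//B3LYP-D3(BJ)/def2-SVP in the gas phase, unless something else is named, and a barrier is counted from the minimum at the reactant end of the path. The calculation gives a barrier of 37.6 kcal/mol in electronic energy above the minimum at the reactant end of the path at M06-2X/def2-TZVP//B3LYP-D3(BJ)/def2-SVP in the gas phase. For the whole step it gives a reaction energy of -7.4 kcal/mol in electronic energy between the minima at the two ends of the path at M06-2X/def2-TZVP//B3LYP-D3(BJ)/def2-SVP in the gas phase.

The verdicts, item by item. On the new bond: the blind forecast of 1.98 Å for C6-N5 at the transition state came out 0.16 Å too long. On the old bond: the forecast of 1.95 Å for C2-C6 came out 0.01 Å too short, which counts as a hit. On the place of the saddle point: the blind forecast that the transition state would be central holds: the saddle point is central. On the height of the climb: the blind forecast of 32.0 kcal/mol for the barrier in electronic energy above the minimum at the reactant end of the path at M06-2X/def2-TZVP//B3LYP-D3(BJ)/def2-SVP in the gas phase came out 5.6 kcal/mol too low.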